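`[CH2:3]=[N+:6]=[N-:4].COC[C:5](C)=[CH2:7]>>COC[C@:5]1(C)[CH2:3][N:6]=[N:4][CH2:7]1`

`[CH2:3]=[N+:6]=[N-:4].C[C:5]([N+](=O)[O-])=[CH2:7]>>C[C@@:5]1([N+](=O)[O-])[CH2:3][N:6]=[N:4][CH2:7]1`

As drawn, from left to right, either reaction is a 1,3-dipolar cycloaddition of a diazo compound to an alkene.

One group separates the methoxymethyl member from the nitro member: the group on C5, a methoxymethyl group in the one and a nitro group in the other. C5 is an atom that gains a bond in the reaction, and it carries a methyl group in both members. In both, diazomethane supplies a chain of three atoms, with C3 as its methylene carbon, N6 as its central nitrogen and N4 as its terminal nitrogen. The alkene supplies C5 and its methylene end C7, joined by a double bond. Two bonds form, C3-C5 and N4-C7. No bond breaks as drawn: C3-N6 drops to a single bond, and C5-C7 drops to a single bond. Each product is a ring of five atoms, running C5, C3, N6, N4, C7, with a double bond joining N6 and N4. In each product, C5 is a ring carbon bearing the methyl group and the member's own group.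

For either member a barrier is the height above the separated molecules; each structure is the one optimised in the gas phase, and the solvent model is laid on it by a single point; which barrier is the lower is said only for gaps over 1.0 kcal/mol; every barrier below is an electronic energy at B3LYP-D3(BJ)/def2-SVP.

In the gas phase the calculation gives 15.1 kcal/mol for the methoxymethyl member and 9.6 kcal/mol for the nitro member; the nitro member's is the lower by 5.5 kcal/mol.

The methoxymethyl member's barrier stands at 15.5 kcal/mol and the nitro member's at 9.7 kcal/mol in a conductor-like polarizable continuum model of acetonitrile: the nitro member has the lower one, by 5.8 kcal/mol.

With the change of medium the methoxymethyl member's barrier moves by +0.4 kcal/mol and the nitro member's by +0.1 kcal/mol; the nitro member's barrier less the methoxymethyl member's makes a gap of -5.5 kcal/mol before the change and of -5.8 kcal/mol after, a move of 0.3 kcal/mol.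

For the 120 pairs counted in this class, which 137 reactions make up, by size, the median move is 0.8 kcal/mol for a barrier and 0.5 kcal/mol for a gap, and eight gaps of ten move by 1.1 kcal/mol or less; 100 of the pairs have a gap that is called in the gas phase: in the conductor-like model of acetonitrile the order is kept in 95 of these, turned round in none and too close to call in 5; this pair is one of those counted.

Where a further pair of the class comes in, the gap in the gas phase stands for the gap in the conductor-like model of acetonitrile, give or take 1.1 kcal/mol in eight cases of ten; against a gap's 0.5 kcal/mol, a barrier's own median move is 0.8 kcal/mol: more, but not twice as much; the 1.1 kcal/mol comes from the spread of the gaps' moves and holds nothing of the error of the continuum model.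

Here the gap moves by 0.3 kcal/mol and so lies within the 1.1 kcal/mol that eight of ten keep; the nitro member has the lower barrier in the gas phase and in the conductor-like model of acetonitrile alike: the order holds.

How often such an estimate holds was counted on some computed cases of the class; for further cases it may hold less often.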